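Vinyl member: `C=C[C:5]#[N+:8][O-:7].CCN(C)[C:3]#[N:1]>>C=C[c:5]1[n:8][o:7][c:3](N(C)CC)[n:1]1`

Hydrogen member: `[CH:5]#[N+:8][O-:7].CCN(C)[C:3]#[N:1]>>CCN(C)[c:3]1[o:7][n:8][cH:5][n:1]1`

Taken from left to right as drawn, each of the two reactions is a 1,3-dipolar cycloaddition of a nitrile oxide to a cyano group.

Both reactions share the same cyano partner, `CCN(C)[C:3]#[N:1]`: C3 is triple-bonded to N1 and also carries an amino nitrogen bearing one methyl and one ethyl group. They also share the nitrile oxide core on the left-hand side, a chain of C5, N8 and O7 with a C5-N8 triple bond, an N8-O7 single bond, a formal plus charge on N8 and a formal minus charge on O7. The vinyl member's nitrile oxide is `C=C[C:5]#[N+:8][O-:7]`, the hydrogen member's `[CH:5]#[N+:8][O-:7]`. Each right-hand side is one neutral molecule, `C=C[c:5]1[n:8][o:7][c:3](N(C)CC)[n:1]1` for the vinyl member and `CCN(C)[c:3]1[n:1][cH:5][n:8][o:7]1` for the hydrogen member, with a ring of five atoms running C5, N8, O7, C3, N1 and back to C5. New on the right are C5-N1 and O7-C3. No connection is gone: every atom pair bonded on the left is still bonded on the right. The triple bonds C5-N8 and N1-C3 are gone as triple bonds, and so are the two formal charges. The one changed group is on C5: a vinyl group in the vinyl member, a hydrogen in the hydrogen member. It sits on C5 on both sides, and C5 is itself an atom whose bonds change; on the right, C5 is the ring atom between N8 and N1.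

For both members the reaction energy is taken between the separate, relaxed molecules of the two sides, right-hand side less left-hand side; which member has the lower, that is the more negative, reaction energy is said only for differences above 1.0 kcal/mol; gas phase and electronic energy are common to the four reaction energies; the same structures, those optimised at B3LYP-D3(BJ)/def2-SVP, are used at both levels. Taken at B3LYP-D3(BJ)/def2-SVP, the reaction energy is -64.9 kcal/mol in the vinyl member's case and -64.7 kcal/mol in the hydrogen member's: a difference of 0.2 kcal/mol, too close to call. The vinyl member has a reaction energy of -69.9 kcal/mol at ωB97M-V/def2-TZVP, the hydrogen member one of -68.3 kcal/mol; the two differ by 1.6 kcal/mol, with the vinyl member the lower. On paper, the hydrogen member's reaction forwards and the vinyl member's backwards add up to an exchange, whose energy is the hydrogen member's reaction energy less the vinyl member's. As the level changes, the vinyl member's reaction energy shifts by -5.0 kcal/mol, the hydrogen member's by -3.6 kcal/mol; the difference was +0.2 kcal/mol and becomes +1.6 kcal/mol: a change of 1.4 kcal/mol. For 60 counted pairs from 45 reactions of the class, this change of level shifts a reaction energy by 4.6 kcal/mol and the difference within a pair by 0.6 kcal/mol, median sizes; in eight pairs out of ten the difference changes by at most 1.3 kcal/mol; of 39 pairs with a lower member at B3LYP-D3(BJ)/def2-SVP, that member is still the lower at ωB97M-V/def2-TZVP in 39, the other one in none, and the call is too close in none; the pairs counted for the class include this pair. Given a further pair from this class, carry the difference at B3LYP-D3(BJ)/def2-SVP over unchanged; eight times out of ten the difference at ωB97M-V/def2-TZVP lies within 1.3 kcal/mol of that; the ranking is kept in 39 of 39 ranked pairs; one reaction energy alone shifts by 4.6 kcal/mol in the median, at least double the 0.6 kcal/mol of a difference; the 1.3 kcal/mol reflects how the differences scatter, not how accurate either level is. Carried over unchanged, this pair's difference would be off by 1.4 kcal/mol, outside the 1.3 kcal/mol allowed; at B3LYP-D3(BJ)/def2-SVP no lower member can be named, while at ωB97M-V/def2-TZVP the vinyl member lies lower.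

How often such an estimate holds was counted on some computed cases of the class; for further cases it may hold less often.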